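What barrier does the reaction `n1c2c(cc(c([N+](=O)[O-])c2)[C:8]#[CH:7])ns1.c1c(ccc(c1)[N:5]=[N+:3]=[N-:2])OC>>O(C)c1ccc(-[n:5]2[cH:7][c:8](-c3c(cc4nsnc4c3)[N+]([O-])=O)[n:2][n:3]2)cc1` have, and how long are C7-N5 and C8-N2 at its transition state?

The forecaster thought that both partners would have to bend strongly away from linearity before much bonding was repaid. The forecaster was shown the structures, the changing bonds, the method and the questions, and no number. The forecaster judged the alkyne to be clearly electron-poor, with an ortho nitro group and a fused thiadiazole ring on its aryl ring. It reasoned that the para methoxy group would make the azide a better electron donor. This pairing should lower the barrier somewhat compared with simple phenylacetylene. The forecaster assumed that the two flat partners would begin as a stacked pair of complementary polarity. That pair should have to give up part of its contacts at the transition state, and that should take back some of the gain. The forecaster weighed these two effects into a single figure for the barrier.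

For the lengths, the forecaster reasoned that the aryl group would polarise the triple bond and make terminal C7 the acceptor site. It expected negative charge to build on C8 next to the ring. It thought that the anisyl ring would push N5 into the role of nucleophilic end of the azide. C7-N5 should therefore be the shorter of the two forming bonds. It also argued that C8 was the more hindered carbon, carrying the twisted ortho-nitro aryl group, which would keep C8-N2 the longer one.

In kind, the step is a cycloaddition of an azide to a terminal alkyne that gives the 1,4-triazole. In the drawn product N5, C7, C8, N2 and N3 make up the triazole ring, and C7-N5 and C8-N2 are the new bonds of that ring.

The source of both geometries and energies is a neural network potential, OrbMol v2. The potential aims to copy ωB97M-V with def2-TZVPD. A small network trained on related steps at the potential's target DFT level corrected geometries and energies alike. The measure is gas-phase electronic energy, from the partners' complex.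

The reactants face an activation barrier of 22.2 kcal/mol. The blind guess of 20.5 kcal/mol for the barrier lies 1.7 kcal/mol under the calculated value. Only one starting conformer and arrangement of the partners was followed.

The step as a whole carries a -68.2 kcal/mol reaction energy between the path's two minima. The product has C7-N5 of length 1.35 Å at the product end and C8-N2 measuring 1.36 Å at the path's product end.

The transition state comes next. GFN2-xTB provided the Wiberg bond orders and the charges. Among the bonds drawn in the reactants, the calculation finds C7-C8 with a bond order of 2.52 in the transition state, N5-N3 with a bond order of 1.44 and N3-N2 with a bond order of 2.11. The two new bonds appear as C7-N5 with a bond order of 0.27 and C8-N2 with a bond order of 0.23.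

Their lengths remain. The optimised transition state has C7-N5 measuring 2.08 Å. The guess of 2.08 Å for C7-N5 is exactly the calculated value. The other new bond appears as C8-N2 measuring 2.21 Å in the transition state. The guess of 2.25 Å for C8-N2 is 0.04 Å longer than the calculated value.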